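The question is which bonds change in the step `CCOC(=O)[C:9]1=[CH:7][S:5][C:6](C)(C)[CH:4]=[CH:3]1>>CCOC(=O)/[C:9]([CH:7]=[S:5])=[CH:3]/[CH:4]=[C:6](C)C` and where this step stands in its class. The bonds to make and break come to one: S5-C6 has to break, and every other atom pair bonded in the product is already bonded in the reactant. The step drawn here, read from left to right, is a six-electron ring opening of a 2H-thiopyran, in which the bond from sulfur to the saturated ring carbon breaks, to an open-chain thiocarbonyl compound with a cis middle double bond. The reactant `CCOC(=O)[C:9]1=[CH:7][S:5][C:6](C)(C)[CH:4]=[CH:3]1` is a six-membered ring of S5, C6, C4, C3, C9 and C7, with one sulfur and five carbons. Its two ring double bonds, C9-C7 and C4-C3, are joined through C3-C9. C6 carries two methyl groups, C9 carries the ethyl ester group, and C7, C3 and C4 carry one hydrogen each. The product `CCOC(=O)/[C:9]([CH:7]=[S:5])=[CH:3]/[CH:4]=[C:6](C)C` is an open chain with S5 at one end and C6 at the other. S5-C7 rises to a double bond, and S5 is the thiocarbonyl sulfur at that end. C3-C9 rises to a double bond, and C6-C4 rises to a double bond. C9-C7 drops to a single bond, and C4-C3 drops to a single bond. C9 is the branch point of the chain, bonded to the ester carbon, C7 and C3. A reaction energy is the difference between the reactant and the product, each at its lowest located minimum; electronic energies in the gas phase are used throughout; the two levels differ in how the energy is computed, not in the structures: the geometries are those of B3LYP-D3(BJ)/def2-SVP. The reaction energy of this step is 14.3 kcal/mol at B3LYP-D3(BJ)/def2-SVP, 21.1 kcal/mol at ωB97M-V/def2-TZVP: the reaction energy shifts by +6.8 kcal/mol. Among the 290 steps counted for this class, the same change of level shifts the reaction energy by +5.6 kcal/mol in the median, by +3.8 kcal/mol to +7.0 kcal/mol in eight of ten; this step is among those counted and lies inside that span. For a further step of this class, add 5.6 kcal/mol to the value at B3LYP-D3(BJ)/def2-SVP, and the result estimates that step's reaction energy at ωB97M-V/def2-TZVP, usually to within 1.8 kcal/mol, that span's farthest reach from its median; that margin is on the change of level alone. Worked on this step, 14.3 kcal/mol plus 5.6 kcal/mol makes 19.9 kcal/mol; at ωB97M-V/def2-TZVP the calculation gives 21.1 kcal/mol; the difference, 1.2 kcal/mol, is inside the margin.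

How often such an estimate holds was counted on some computed cases of the class; for further cases it may hold less often.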